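Student: How high is the barrier when `CC(C)C` hands a methyl group and a hydrogen atom to `NCC=O`, and what does the saddle point look like?

Let us begin with what a forecaster thought on seeing only the drawn structures, `NC[CH:9]=[O:1].C[CH:7]([CH3:8])[CH3:4]>>C[CH:7]=[CH2:4].NC[CH:9]([OH:1])[CH3:8]`. The forecaster reasoned that the decisive feature is the kind of group that migrates, a whole methyl group and not a hydrogen atom. It reasoned that a hydrogen atom could bridge two centres with a spherical orbital, while a methyl carbon would have to bridge with a directional one. The forecaster expected poor overlap of that carbon with both of its partners at once. Both the breaking and the forming bond to the methyl carbon should therefore be stretched a long distance, in the forecaster's view. The forecaster judged that the alkane would offer no stabilising conjugation, and it thought that the amino group of the aldehyde would help only weakly. From this the forecaster expected a very high barrier. It pictured the migrating carbon about equally distant from its old and its new partner, and it expected a central transition state.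

Now read the structures yourself. In the reactants C8 is a methyl group on C7, H4 sits on C4, and C9 and O1 share the double bond of the aldehyde. In the products C8 sits on C9 and the former H4 on O1. Between the two pictures C8-C9 forms and H4-O1 forms, C7-C8 breaks and C4-H4 breaks. C7-C4 rises to a double bond, which gives `C=CC`, and C9-O1 drops to a single bond, which gives `CC(O)CN`. At the saddle point the reacting atoms form a ring of six atoms.

The RGD1 data set gives the saddle point and the energies: electronic energies at B3LYP-D3/TZVP in the gas phase, each side as the set optimised it, each molecule on its own. Ours, on the set's geometries, are the bond orders (Wiberg, IAO basis) and the IAO charges, at B3LYP-D3(BJ)/def2-SVP. The set assigned the saddle point to this reaction with a trained classifier, and it reports no path followed from it at a DFT level.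

Take the methyl carbon and its new partner to begin with. The optimised saddle point has C8-C9 measuring 2.11 Å at the transition state. For this distance, the forecast of 2.20 Å for C8-C9 is 0.09 Å longer than the calculated value and counts as a hit. Then comes the bond that the methyl group gives up, and here the geometry shows C7-C8 measuring 2.40 Å. The forecast of 2.10 Å for C7-C8 is 0.30 Å shorter than the calculated value.

The hydrogen atom completes the geometry of the ring, with C4-H4 measuring 1.19 Å and H4-O1 measuring 1.46 Å.

Lengths are one view of the saddle point, and bond orders are another. On the two bonds of the methyl carbon: C8-C9 has made 50% of its change in bond order, and C7-C8 has made 62% of its change in bond order. The two bonds of the hydrogen atom come next: C4-H4 has made 34% of its change in bond order, and H4-O1 has made 27% of its change in bond order. Two comparisons between the pairs can be stated: C7-C8 is further along than C4-H4 at the transition state, and at the transition state, H4-O1 is less advanced than C8-C9. Over the whole set, on average the four forming and breaking bonds stand at 43% of their change in bond order at the transition state, and the bond orders yield a synchronicity of 0.80 at the transition state. As to where the saddle point stands between the two sides, the blind forecast that the transition state would be central holds: the saddle point is central.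

The energies remain, and they answer your first question. Between reactants and products the data set has a reaction energy that comes to 11.9 kcal/mol. For the back reaction there is a 79.5 kcal/mol reverse barrier above the separate products. In the forward direction the calculation gives a barrier above the separate reactants that comes to 91.4 kcal/mol. On that height, the blind forecast of 78.0 kcal/mol for the barrier lies 13.4 kcal/mol under the calculated value.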